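Start with what sits around the reacting atoms. In `CC(=O)[N-:9][N+:1](C)=[CH2:5]` the methylene carbon C5 is doubly bonded to N1, which carries a methyl group and the positive formal charge. Next to N1 is N9, which carries the negative formal charge and an acetyl group. The other molecule, `C1CC1[C:2]#[CH:6]`, is a terminal alkyne: C6 bears only a hydrogen, and C2 bears a cyclopropyl ring.

To reach `CC(=O)[N:9]1[N:1](C)[CH2:5][CH:6]=[C:2]1C1CC1`, C5-C6 forms and N9-C2 forms. C5-N1 drops to a single bond, and the triple bond C6-C2 is drawn as a double bond in the product. The product is a five-membered ring holding the two neighbouring nitrogens, with the cyclopropyl group on the ring carbon beside the acetylated nitrogen. The unsubstituted alkyne end is joined to the methylene carbon.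

How high is the barrier for this ring closure, and how does the number depend on the level at which it is quoted? A word on conventions comes before any energy: unless something else is named, an energy here is an electronic energy at B3LYP-D3(BJ)/def2-SVP in the gas phase, and a barrier is counted from the separated molecules. The saddle point and the minima on both sides were optimised at that level, and every other level named below is a single point on those geometries.

At the geometry's own level the calculation finds a 5.8 kcal/mol barrier in electronic energy above the separated molecules at B3LYP-D3(BJ)/def2-SVP in the gas phase. The ring closure comes with a reaction energy of -63.9 kcal/mol in electronic energy between the separate, relaxed molecules of the two sides at B3LYP-D3(BJ)/def2-SVP in the gas phase.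

Now the other levels, beginning with the one that keeps the basis set of the geometry. Here the step has an 8.4 kcal/mol barrier in electronic energy above the separated molecules at ωB97X-D/def2-SVP//B3LYP-D3(BJ)/def2-SVP in the gas phase. Against the starting number, going from B3LYP-D3(BJ)/def2-SVP to ωB97X-D/def2-SVP//B3LYP-D3(BJ)/def2-SVP, in electronic energy in the gas phase, raises the barrier, counted from the separated molecules, by 2.7 kcal/mol. For the product side this single point yields a reaction energy of -70.8 kcal/mol in electronic energy between the separate, relaxed molecules of the two sides at ωB97X-D/def2-SVP//B3LYP-D3(BJ)/def2-SVP in the gas phase.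

What does the next basis set give? The answer is a 10.2 kcal/mol barrier in electronic energy above the separated molecules at ωB97X-D/6-311+G(d,p)//B3LYP-D3(BJ)/def2-SVP in the gas phase. As for the shift, going from B3LYP-D3(BJ)/def2-SVP to ωB97X-D/6-311+G(d,p)//B3LYP-D3(BJ)/def2-SVP, in electronic energy in the gas phase, raises the barrier, counted from the separated molecules, by 4.4 kcal/mol. Alongside it stands a reaction energy of -63.4 kcal/mol in electronic energy between the separate, relaxed molecules of the two sides at ωB97X-D/6-311+G(d,p)//B3LYP-D3(BJ)/def2-SVP in the gas phase.

One level remains. It returns a 10.5 kcal/mol barrier in electronic energy above the separated molecules at ωB97M-V/def2-TZVP//B3LYP-D3(BJ)/def2-SVP in the gas phase, and with it a reaction energy of -62.7 kcal/mol in electronic energy between the separate, relaxed molecules of the two sides at ωB97M-V/def2-TZVP//B3LYP-D3(BJ)/def2-SVP in the gas phase. Set against the geometry's own level, going from B3LYP-D3(BJ)/def2-SVP to ωB97M-V/def2-TZVP//B3LYP-D3(BJ)/def2-SVP, in electronic energy in the gas phase, raises the barrier, counted from the separated molecules, by 4.7 kcal/mol.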